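`C[CH:7]([NH:6][N:1]=O)[CH3:2]`

Two methyl groups and one hydrogen sit on C7 in `C[CH:7]([NH:6][N:1]=O)[CH3:2]`, and the remaining neighbour of C7 is the nitrogen N6. Only one of the two methyl groups carries a label, C2; the other stays unlabelled. N6 bears one hydrogen and is bonded to N1, the nitrogen of a nitroso group, whose oxygen is doubly bonded to N1. The molecule is open-chain and neutral as drawn, and the reaction splits it into two neutral molecules: `C[CH:7]([NH:6][N:1]=O)[CH3:2]>>[H]/[N:6]=[CH:7]/C.O=[N:1][CH3:2]`. The steps of its class are taken from two public data sets and computed anew: those in which the same pattern of bonds between the same elements forms, breaks and changes in order.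

The methyl carbon C2 has C7 as its one heavy neighbour in the reactant, and N1 has N6 and its oxygen as its two neighbours. The bond C7-C2 breaks, and C2-N1 forms as the new bond, so the methyl group passes from carbon to nitrogen. The bond N6-N1 breaks in the same step, and this cut separates the two halves of the chain. C7-N6 rises to a double bond. Two bonds thus break and one forms, while a fourth bond changes its order. At the saddle point, the reacting atoms C7, N6, N1 and C2 form a ring of four atoms. No hydrogen changes its atom as drawn, and C2 bears its three hydrogens on both sides of the arrow. The oxygen stays doubly bonded to N1 on both sides as well. One product is the imine `[H]/[N:6]=[CH:7]/C`, whose new double bond joins C7, still bearing its unlabelled methyl group and hydrogen, to N6, still bearing its hydrogen. The other is nitrosomethane, `[CH3:2][N:1]=O`, in which N1 now bears the methyl carbon C2.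

Gas phase, electronic energies, barriers from the minimum at the reactant end of the path; the geometries come from B3LYP-D3(BJ)/def2-SVP. At M06-2X/def2-TZVP this step's barrier is 81.7 kcal/mol, at ωB97M-V/def2-TZVP 80.9 kcal/mol: a move by -0.8 kcal/mol. In its class, 48 steps computed alike, the same change comes to -1.0 kcal/mol in the median and to between -1.9 kcal/mol and 0.0 kcal/mol in eight of ten: this step lies inside that span. What to allow for on a next step of this class computed alike: 1.0 kcal/mol around the barrier at M06-2X/def2-TZVP with the class's median added, as in eight of ten or more of these steps. For this step too the sum came within the allowance: 80.7 kcal/mol, 0.2 kcal/mol from its barrier at ωB97M-V/def2-TZVP; taken as it is, the barrier at M06-2X/def2-TZVP misses that at ωB97M-V/def2-TZVP by 0.8 kcal/mol; this step is itself among the 48 steps counted.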